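Question: how high is the barrier for the exchange `[H]/N=[C:5](/C)[CH:8]=C.N[NH:4]N>>[H]/N=[C:5](/C)[N:4](N)N.C=[CH2:8]`, and what does its transition state look like, compared with a forecast made from the structures alone?

The forecaster could see the two drawn molecules, the list of bonds that change, and the method and medium to be used. It could see no energy, no length and no bond order from the calculation. To name the molecules: partner A is `N[NH:4]N`, which bears H4 and N4, and partner B is `[H]/N=[C:5](/C)[CH:8]=C`, which bears C5 and C8. As drawn, C5 is the imine carbon and bears a methyl group and the vinyl group, which begins at C8. N4 is the middle nitrogen of its chain and carries H4. In the reaction C5-N4 forms and C8-H4 forms, while N4-H4 breaks and C5-C8 breaks. The vinyl group leaves as `C=[CH2:8]`, and N4 takes its place on C5 to give `[H]/N=[C:5](/C)[N:4](N)N`. C8 is joined directly to C5, so the reacting atoms C5, C8, H4 and N4 close a ring of four atoms.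

The forecaster reasoned that an exchange across four centres, with a carbon-carbon single bond to be severed, should be intrinsically costly. It thought that the lone pair on N4 could assist at the imine carbon, and that this help should reduce the cost somewhat. The forecaster judged that the poor overlap in the square arrangement would still decide the barrier. The forecaster assumed that the products would not be dramatically more stable than the reactants, and it concluded that the transition state should be balanced between the two sides. The bond from nitrogen to H4 was expected to be stretched clearly beyond its normal length but not yet broken. The new bond from H4 to carbon was expected to be still long, and the hydrogen should sit somewhat closer to nitrogen than to carbon.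

Now the calculation, beginning with the geometry of the saddle point. The hydrogen starts from an N4-H4 distance of 1.02 Å at the reactant end of the path, and the optimised saddle point has an N4-H4 distance of 1.12 Å at the transition state. On this bond, the forecast of 1.30 Å for N4-H4 was 0.18 Å too long. Across the ring, the hydrogen and the vinyl carbon stand at a C8-H4 distance of 1.69 Å. The forecast of 1.45 Å for C8-H4 was 0.24 Å too short. The two bonds at C5 complete the ring, with a C5-N4 distance of 1.62 Å and a C5-C8 distance of 2.17 Å.

The next question is what it costs to reach this geometry. A word on conventions: barriers are counted from the separated molecules; unless something else is named they are given in electronic energy, in the gas phase, at ωB97M-V/def2-TZVP//B3LYP-D3(BJ)/def2-SVP. Splitting the saddle point into its two fragments, the electronic distortion energy of partner B at B3LYP-D3(BJ)/def2-SVP in the gas phase, 81.6 kcal/mol, is larger than that of partner A, 13.0 kcal/mol. Set against these costs is an electronic interaction energy of -27.2 kcal/mol between the two distorted partners at the transition state at B3LYP-D3(BJ)/def2-SVP in the gas phase. For the height itself, the computed result is a barrier of 74.6 kcal/mol in electronic energy above the separated molecules at ωB97M-V/def2-TZVP//B3LYP-D3(BJ)/def2-SVP in the gas phase. The blind forecast of 52.0 kcal/mol for the barrier in electronic energy above the separated molecules at ωB97M-V/def2-TZVP//B3LYP-D3(BJ)/def2-SVP in the gas phase was 22.6 kcal/mol too low.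

What remains is how far each bond has come at the saddle point. For the terms used, by bond order is meant the Wiberg bond order in the IAO basis, by charge the IAO charge, at B3LYP-D3(BJ)/def2-SVP. Of the two bonds at C5, C5-N4 stands at 65% of its change in bond order at the transition state, and C5-C8 stands at 68% of its change in bond order. Of the two bonds to the hydrogen, N4-H4 stands at 33% of its change in bond order, and C8-H4 stands at 23% of its change in bond order. Over the whole ring, on average the four forming and breaking bonds stand at 47% of their change in bond order. As to where the saddle point lies between the two sides, the blind forecast that the transition state would be central holds: this is a central transition state.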